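`[BH3-:6][NH3+:3].C[C:1](Cc1ccco1)=[O:9]`

The exam question asks how this step runs from its reactant end to its product end: where its transition state lies, how high its barrier is, and how its bonds change relative to one another.

H3-O9 forms and H6-C1 forms; H3-N3 breaks and B6-H6 breaks. C1-O9 drops to a single bond. As drawn, the step reads `[BH3-:6][NH3+:3].C[C:1](Cc1ccco1)=[O:9]>>[BH2:6][NH2:3].C[C@@H:1](Cc1ccco1)[OH:9]`. As drawn, from left to right, this step is a transfer of two hydrogens from an amine borane to a carbonyl group.

On the left, the amine borane has B6 bonded to N3, with H6 among the hydrogens on B6 and H3 among the hydrogens on N3. Formal charges stand on this pair of atoms, minus on boron and plus on nitrogen. The other partner has C1 joined to O9, to a methyl group and to a methylene group, and that methylene group links C1 to a furan ring. The furan ring has five atoms and plays no part in the list of changing bonds.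

On the right, C1 carries the former H6 and O9 carries the former H3, and B6 and N3 are drawn without formal charges. The two hydrogens start on neighbouring atoms and end on neighbouring atoms, so both leave the amine borane and both arrive at the carbonyl group.

This leaves four questions open. Where on the path does the transition state lie? How high is the barrier? Which bonds have come further at the transition state? Do H3-O9 and H3-N3 change together, or one after the other?

For the energies, what follows is electronic energy at B3LYP-D3(BJ)/def2-SVP in the gas phase wherever nothing else is named, with each barrier counted from the complex of the two partners. For the bonds, charges are IAO charges and bond orders are Wiberg bond orders in the IAO basis.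

The answer starts near the beginning of the stretch of interest, with H3 between N3 and O9 and H6 between B6 and C1 as the atoms to look at. 1% into the stretch of the path in which the bonds change, the electronic energy at B3LYP-D3(BJ)/def2-SVP in the gas phase stands at 4.6 kcal/mol above the complex of the two partners; H3-O9 is 1.72 Å long (bond order 0.09), H6-C1 is 2.04 Å long (0.05), H3-N3 is 1.04 Å long (0.81), B6-H6 is 1.22 Å long (0.90).

The next place to look is the top of the climb. As to its position, the transition state comes at 40% of the stretch of the path in which the bonds change. Judged by how far the bond changes have come, the transition state is early. The climb comes out as a 12.1 kcal/mol barrier in electronic energy above the complex of the two partners at B3LYP-D3(BJ)/def2-SVP in the gas phase. Beside it stands a 16.2 kcal/mol barrier in electronic energy above the complex of the two partners at ωB97M-V/def2-TZVP//B3LYP-D3(BJ)/def2-SVP in the gas phase.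

What do the four bonds look like at that saddle point? 40% into the stretch of the path in which the bonds change, the electronic energy at B3LYP-D3(BJ)/def2-SVP in the gas phase stands at 12.1 kcal/mol above the complex of the two partners; H3-O9 is 1.36 Å long (bond order 0.30), H6-C1 is 1.38 Å long (0.42), H3-N3 is 1.15 Å long (0.59), B6-H6 is 1.37 Å long (0.51).

Which of them has come further there? Taking the two hydrogens in turn, at the transition state, H3-O9 and H3-N3 are about equally far along. For the hydrogen moving to carbon, at the transition state, B6-H6 and H6-C1 are about equally far along. Across the two hydrogens, B6-H6 is further along than H3-N3 at the transition state.

What of the whole stretch, beyond the saddle point alone? The two bonds at H3 are the pair to follow. Along the path H3-O9 and H3-N3 change together. Their midpoints lie here: H3-O9 is half changed at 45% of the stretch of the path in which the bonds change, and H3-N3 is half changed at 46% of that stretch. The path has a single stage.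

Past the saddle point, the same four bonds are again the thing to look at, now with H3 beside O9 and H6 beside C1. 74% into the stretch of the path in which the bonds change, the electronic energy at B3LYP-D3(BJ)/def2-SVP in the gas phase stands at 3.8 kcal/mol below the complex of the two partners; H3-O9 is 0.98 Å long (bond order 0.76), H6-C1 is 1.12 Å long (0.81), H3-N3 is 1.75 Å long (0.12), B6-H6 is 1.68 Å long (0.13). The point at 74% of that stretch is not the path's end: its energy stands 11.0 kcal/mol above the minimum at the product end of the path. The calculation gives a -14.8 kcal/mol reaction energy in electronic energy between the minima at the two ends of the path at B3LYP-D3(BJ)/def2-SVP in the gas phase.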